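`[Rh+2:1]<-1<-2<-3<-4(<-[n:5]5c6cnccc6ccc5-c5ccnc(F)[cH:4]5)([O:2]C(=[O:6])C(C)(C)C)<-[c]5(C)[c]4([c]1([c]2(C)[c-]35C)C)C`

A: Start with the groups beside Rh1 in this step: `[Rh+2:1]<-1<-2<-3<-4(<-[n:5]5c6cnccc6ccc5-c5ccnc(F)[cH:4]5)([O:2]C(=[O:6])C(C)(C)C)<-[c]5(C)[c]4([c]1([c]2(C)[c-]35C)C)C>>[Rh+2:1]<-1<-2<-3<-45(<-[c]6(C)[c]1(C)[c]4([c-]3(C)[c]26C)C)(<-[n:5]1c(ccc2c1cncc2)-c1ccnc(F)[c:4]15)<-[O:2]=C(C(C)(C)C)[OH:6]`

B: In the starting complex Rh1 holds pentamethylcyclopentadienyl and pivalate. N5 of a fused ring system with two ring nitrogens also sits on Rh1, and one carbon beside N5 carries a fluoropyridine ring.

A: What supplied the numbers?

B: The origin of both energies and geometries is OrbMol v2, which is a neural network potential.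

A: And where is the reacting carbon?

B: C4 belongs to the fluoropyridine ring, between the carbon bearing fluorine and the carbon joined to the fused rings. At the start C4 is within reach of Rh1, a contact that is not drawn.

A: What happens there?

B: The step is a carbon-hydrogen cleavage at rhodium in which a bound carboxylate takes the hydrogen. As drawn, Rh1-C4 and H4-O6 form, and C4-H4 breaks. O6 is the free oxygen of pivalate, and O2 stays on Rh1. The final form holds pivalic acid on Rh1 through O2, and a five-membered ring joins Rh1, N5 and C4. Opening the carboxylate chelate comes before this step and is not in the barrier.

A: What did the forecaster reason?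

B: The forecaster saw the drawing, the kind of step and a note on the starting form, and no number. It took the cationic rhodium for an electron-poor centre and reasoned that the existing contact at C4 had already paid much of the cost of bringing the arene to the metal. It judged O6 a good internal base, and it thought C4-H4 unusually acidic on an electron-poor pyridine ring beside the carbon bearing fluorine. The tilt of the forming ring and the ring methyls added some cost, yet it still settled on a short, low climb. It weighed a strong new Rh1-C4 bond, helped by the neighbouring fluorine, against a bound anion turning into a weaker neutral ligand, and it called the net gain modest. For the saddle point it pictured the metal-carbon bond nearly formed and the proton roughly half transferred, slightly early on an acidic carbon.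

A: Now the calculation. OrbMol v2 was fitted to ωB97M-V/def2-TZVPD, and a small network taught at that level on like steps corrected its electronic energies. The whole is a singly charged cation, treated without a counterion. Gas-phase electronic energy is meant, counted from the first minimum.

B: The step begins with a climb of 4.6 kcal/mol to the saddle point. The barrier comes from one initial conformer. The guess for the barrier, 9.0 kcal/mol, came out 4.4 kcal/mol too high. The electronic energies include no zero-point energy, and a hydrogen moves in this step.

A: And the far end of the step?

B: The step ends 12.4 kcal/mol below its start. That leaves a return barrier of 17.0 kcal/mol. On end minus start the forecaster named -7.0 kcal/mol, which is 5.4 kcal/mol too high.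

A: Turn to the atoms in motion, with the new metal-carbon bond first.

B: Rh1-C4 measures 2.23 Å at the top of the barrier, against 2.57 Å in the starting form and 2.04 Å in the final form. On Rh1-C4 at the transition state the forecaster gave 2.18 Å, which is 0.05 Å too short.

A: What does the moving hydrogen do?

B: C4-H4 runs from 1.10 Å in the starting form to 1.29 Å at the top of the barrier. The guess for C4-H4 at the saddle point, 1.35 Å, came out 0.06 Å too long. H4-O6 moves from 1.35 Å at the top of the barrier to 0.98 Å in the final form. At the top of the barrier the angle C4-H4-O6 comes to 168°.

A: And the remaining contacts around Rh1?

B: At the top of the barrier Rh1-O2 comes to 2.09 Å; it is 2.04 Å in the starting form and 2.16 Å in the final form. At the top of the barrier the angle O2-Rh1-C4 comes to 98°. At the top of the barrier the angle N5-Rh1-C4 is 75°, in the final form 77°.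

A: What lies outside this account?

B: The other steps of the cycle were not calculated.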